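`[CH2:8]=[N+:9]=[N-:1].COC(=O)[C:4](CO)=[CH2:3]>>COC(=O)[C@:4]1(CO)[N:1]=[N:9][CH2:8][CH2:3]1` is the hydroxymethyl member, and `[CH2:8]=[N+:9]=[N-:1].CC[C:4](C(=O)OC)=[CH2:3]>>CC[C@:4]1(C(=O)OC)[N:1]=[N:9][CH2:8][CH2:3]1` is the ethyl member. The two reactions shown share their class: either one, taken from left to right as drawn, is a 1,3-dipolar cycloaddition of a diazo compound to an alkene.

One group separates the two structures: a hydroxymethyl group in the hydroxymethyl member, an ethyl group in the ethyl member. On the left-hand side of each reaction stand two separate molecules. One is the diazo compound, a chain of C8, N9 and N1 with a formal positive charge on N9 and a formal negative charge on N1. The other is the alkene, whose double bond joins C3, a methylene end, to C4; C4 also carries the methyl ester group and the group that varies. On the right-hand side stands one molecule without formal charges, and it holds a ring of five atoms: C4, N1, N9, C8 and C3, joined in that sequence and closed back to C4. In both reactions the right-hand side has two new bonds, C8-C3 and N1-C4. The double bonds C8-N9 and C3-C4 each drop to a single bond, and no pair of atoms bonded on the left-hand side ends up unbonded. The group that varies is bonded directly to C4 on both sides, and C4 is an atom whose bonds change.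

A difference of 1.0 kcal/mol or less is too close to call; above that, the lower reaction energy is the more negative or less positive one; the four numbers rest on the structures optimised at B3LYP-D3(BJ)/def2-SVP; what is compared throughout is the electronic reaction energy in the gas phase; right-hand side less left-hand side, taken between the separate, relaxed molecules of the two sides: that is either member's reaction energy. At B3LYP/def2-SVP the hydroxymethyl member shows a reaction energy of -27.7 kcal/mol, the ethyl member one of -25.8 kcal/mol: a difference of 1.9 kcal/mol, and the hydroxymethyl member lies lower. The hydroxymethyl member's reaction energy at B3LYP-D3(BJ)/def2-SVP amounts to -33.8 kcal/mol, the ethyl member's to -32.3 kcal/mol; the two differ by 1.5 kcal/mol, with the hydroxymethyl member the lower. The difference, the ethyl member's reaction energy less the hydroxymethyl member's, is itself a reaction energy: that of a formal exchange, the ethyl member's reaction run forwards and the hydroxymethyl member's run backwards. From B3LYP/def2-SVP to B3LYP-D3(BJ)/def2-SVP, -6.1 kcal/mol is the shift of the hydroxymethyl member's reaction energy and -6.5 kcal/mol that of the ethyl member's; the difference between the two changes by 0.4 kcal/mol, from +1.9 kcal/mol to +1.5 kcal/mol. From 154 reactions of this class 134 pairs were formed and counted: the median shift of a reaction energy is 6.6 kcal/mol in size, the median change of a difference 0.6 kcal/mol; eight in ten differences change by 1.2 kcal/mol or less; 92 pairs can be ranked at B3LYP/def2-SVP, and at B3LYP-D3(BJ)/def2-SVP the ranking is unchanged in 81, reversed in none and lost, as too close, in 11; this pair was itself counted for the class. Looking ahead to the next pair of this class, no correction is applied: the difference at B3LYP/def2-SVP is taken over at B3LYP-D3(BJ)/def2-SVP, and eight times out of ten that misses by 1.2 kcal/mol or less; the lower member stays the lower in 81 of 92 pairs that can be ranked; a difference changes by 0.6 kcal/mol in the median, a reaction energy on its own shifts by 6.6 kcal/mol: at least twice as much; the 1.2 kcal/mol reflects how the differences scatter, not how accurate either level is. Held against that rule, this pair's difference changes by 0.4 kcal/mol, within the rule's 1.2 kcal/mol; and the hydroxymethyl member keeps the lower reaction energy from B3LYP/def2-SVP to B3LYP-D3(BJ)/def2-SVP.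

How often such an estimate holds was counted on some computed cases of the class; for further cases it may hold less often.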